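`C[S:1]C.C1CCC([C:4](=[O:6])[O:5][OH:3])C1`

How far along its path does the saddle point of this step lie, and where does that place the step among its like?

Two methyl groups sit on the sulfur atom S1, and these are its only substituents. In the other molecule the hydrogen H3 sits on O3, O3 is joined to O5, and O5 is joined to the carbonyl carbon C4. C4 also bears the carbonyl oxygen O6 and a cyclopentyl group, attached through a ring carbon that carries one hydrogen. The reaction as drawn is `C[S:1]C.C1CCC([C:4](=[O:6])[O:5][OH:3])C1>>C[S:1](C)=[O:3].C1CCC([C:4]([OH:6])=[O:5])C1`. As drawn, from left to right, this step is an oxidation of a sulfide or thiophene at sulfur by a peracid.

The reactants are dimethyl sulfide and the peroxycarboxylic acid of cyclopentane; the products are dimethyl sulfoxide and cyclopentanecarboxylic acid. Reading the two sides against each other gives the account of the step. S1 starts with two bonds, both to methyl carbons, and ends with three neighbours: the two methyl carbons and O3. So S1-O3 is a new bond, and O3-O5 breaks: the oxygen O3 leaves the peroxy group and stays on sulfur. Its hydrogen takes another route. O3-H3 breaks and H3-O6 forms, so H3 ends on what was the carbonyl oxygen. The two oxygens of the carboxyl part exchange their roles: C4-O6 drops to a single bond, with O6 now a hydroxyl oxygen, and O5-C4 rises to a double bond. Two bonds form, S1-O3 and H3-O6, and two break, O3-H3 and O3-O5, all in the same step; the other two bonds on the list change their order. The methyl groups and the cyclopentyl group keep all their bonds, and no atom carries a formal charge on either side as drawn. The four forming and breaking bonds are the ones whose progress the question asks for.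

Counted from the complex of the two partners, the energies are electronic, at B3LYP-D3(BJ)/def2-SVP in the gas phase; how far a bond has come is measured by the share made of its change in Wiberg bond order from end to end of the path. 13.4 kcal/mol is the barrier, -41.6 kcal/mol the reaction energy. The saddle point in numbers: S1-O3 2.12 Å (bond order 0.47), H3-O6 1.66 Å (bond order 0.14), O3-H3 1.01 Å (bond order 0.72) and O3-O5 1.86 Å (bond order 0.48). On the mean the four forming and breaking bonds have come 28% of their way at the saddle point; the 74 steps of its class computed alike show a median of 26%, eight of ten between 22% and 32%: this step lies inside that span. These steps split at their median reaction energy, -41.7 kcal/mol: the more downhill half has its saddle points at a median of 24%, the other half at 28%: in this class the bonds have come less far at the saddle points of the more downhill steps; this step is of the less downhill half. Three classes, computed alike and ordered by their median reaction energies, each with that median and, behind it, the median of how far the bonds have come at its saddle points: this step's own class, 74 steps: -41.7 kcal/mol, 26%; 219 steps of the kind a Diels-Alder reaction of an azine with an alkene: -6.8 kcal/mol, 42%; 75 steps of the kind a 1,3-dipolar cycloaddition of nitrous oxide to an alkene: +0.9 kcal/mol, 42%. Within 6 points of the median of this step's class: there lie eight of ten or more of its steps, and so much a next step of the class has to allow for; less far the more downhill that next step is. Oxidised sulfur needs a larger basis than def2-SVP. With the geometries unchanged, a better level, ωB97M-V/def2-TZVP, gives this step a reaction energy of -52.2 kcal/mol. At ωB97M-V/def2-TZVP the median reaction energy for this step's class would be about -52 kcal/mol in place of -41.7 kcal/mol. At ωB97M-V/def2-TZVP the median reaction energy for the Diels-Alder reaction of an azine with an alkene would be about -13 kcal/mol in place of -6.8 kcal/mol. At ωB97M-V/def2-TZVP the median reaction energy for the 1,3-dipolar cycloaddition of nitrous oxide to an alkene would be about -5 kcal/mol in place of +0.9 kcal/mol, so over half of the steps counted for it are downhill, not uphill.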